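The forecaster thought at once of a peracid handing its end oxygen to a vinyl group. Reading off the structures: `c1cc([CH:9]=[CH2:6])co1.C[C:4](=[O:5])[O:2][OH:1]>>c1cc([C@H:9]2[CH2:6][O:1]2)co1.C[C:4]([OH:5])=[O:2]`. O1 has to bond to both C6 and C9, the peroxide link O1-O2 has to break, and H1 has to move from O1 to O5. For naming, partner A is `[CH2:6]=[CH:9]c1ccoc1`, which bears C6 and C9, and partner B is `C[C:4](=[O:5])[O:2][OH:1]`, which bears O1, O2, C4, O5 and H1.

The forecaster reasoned that the furan ring on C9 would conjugate with the vinyl group and make the alkene a better nucleophile toward O1. The barrier should then sit under that of a plain terminal alkene, the forecaster thought. The forecaster judged the peracid itself an ordinary oxidant, since its methyl group would do little to activate it. With an activated alkene the forecaster expected an early transition state. The peroxide bond was expected to be clearly stretched there. The forecaster pictured the proton transfer as trailing, so that H1 would still sit mostly on O1 and stay distant from O5.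

Now the optimised saddle point, geometry to start with. It has a single imaginary frequency of 461i cm-1. The peroxide bond starts with O1-O2 at 1.43 Å at the reactant end of the path, and the saddle point has O1-O2 at 1.83 Å at the transition state. For this length, the forecast of 1.86 Å for O1-O2 is 0.03 Å longer than the calculated value and counts as a hit. Next the proton. The structure shows O1-H1 at 1.00 Å and H1-O5 at 1.66 Å. The forecast of 1.62 Å for H1-O5 is 0.04 Å shorter than the calculated value and counts as a hit. On the two carbon-oxygen contacts, C6-O1 at the transition state, 1.94 Å, is shorter than C9-O1, 2.34 Å.

How far have the bonds come? A note on definitions: bond orders are Wiberg bond orders in the IAO basis and charges are IAO charges, at B3LYP-D3(BJ)/def2-SVP. In those terms, O1-O2 has covered 47% of the way to its product bond order at the transition state, and C6-O1 has covered 42% of the way to its product bond order. For the other carbon, C9-O1 has covered 20% of the way to its product bond order. On the proton side, H1-O5 has covered 10% of the way to its product bond order, and O1-H1 has covered 8% of the way to its product bond order. Over the whole set, the several forming and breaking bonds have made 25% of their change in bond order on average. Regarding the position of the saddle point, the blind forecast that the transition state would be early holds: the transition state is early.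

A look at electron flow and at where the cost sits. Between the frontier orbitals, the gap from the HOMO of partner A to the LUMO of partner B at B3LYP-D3(BJ)/def2-SVP, 5.7 eV, is smaller than the gap from the HOMO of partner B to the LUMO of partner A at B3LYP-D3(BJ)/def2-SVP, 7.2 eV. In charge terms, partner A has given up 0.32 e of charge at the transition state.

Energies come with a convention to remember: unless something else is named, an energy here is an electronic energy at ωB97M-V/def2-TZVP on geometries from B3LYP-D3(BJ)/def2-SVP in the gas phase, and a barrier is counted from the complex of the two partners. On what it costs to bend each partner into shape, the electronic distortion energy of partner B at B3LYP-D3(BJ)/def2-SVP in the gas phase, 25.6 kcal/mol, is larger than that of partner A, 2.2 kcal/mol. The overall step ends with a reaction energy in electronic energy between the minima at the two ends of the path at ωB97M-V/def2-TZVP//B3LYP-D3(BJ)/def2-SVP in the gas phase that comes to -52.7 kcal/mol. Worth noting for later how the functionals spread: keeping the structures of the saddle point and of the minima on both sides as B3LYP-D3(BJ)/def2-SVP gave them, the barrier in electronic energy above the complex of the two partners in the gas phase is 19.8 kcal/mol at B3LYP-D3(BJ)/def2-SVP, 17.8 kcal/mol at B3LYP-D3(BJ)/def2-TZVP, 22.9 kcal/mol at PBE0-D3(BJ)/def2-SVP, 26.8 kcal/mol at ωB97X-D/6-311+G(d,p) and 29.9 kcal/mol at ωB97M-V/def2-TZVP. On the height of the barrier, the blind forecast of 15.0 kcal/mol for the barrier in electronic energy above the complex of the two partners at ωB97M-V/def2-TZVP//B3LYP-D3(BJ)/def2-SVP in the gas phase lies 14.9 kcal/mol under the calculated value.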